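Look at what sits on the reacting atoms in `C[O:4][C:6]Cl.c1ccc([SiH3:7])cc1>>C[O:4][C@@H:6](Cl)[SiH2:7]c1ccccc1`. On the left, C6 carries two groups: a chlorine and the methoxy group, whose oxygen is O4. Its partner has Si7, which carries a phenyl ring and three hydrogens, and one of those hydrogens is H7. On the right, C6 carries four groups: the chlorine, the methoxy group, the silicon with its phenyl ring, and the former H7. Read the bond changes off that drawing: C6-Si7 forms, C6-H7 forms, and Si7-H7 breaks. As drawn, from left to right, this step is an insertion of a singlet carbene into the Si-H bond of a hydrosilane.

Now, what do you mean when you say "the barrier" of this step? One saddle point can carry several numbers, all of them correct. Which zero do you count from? Which level of theory do you use, and which medium? How far does the number move when you change the level on the same structures, and how far when you add a solvent model? Keep those questions open for a moment and fix a convention for what comes next: the level is ωB97M-V/def2-TZVP//B3LYP-D3(BJ)/def2-SVP in the gas phase, the energies are given in electronic energy and a barrier is counted from the complex of the two partners, unless something else is named.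

How high is the climb, then? The calculation finds a barrier of 12.2 kcal/mol above the complex of the two partners, in electronic energy at ωB97M-V/def2-TZVP//B3LYP-D3(BJ)/def2-SVP in the gas phase.

What stands beside that number? Keeping the structures of the saddle point and of the minima on both sides as B3LYP-D3(BJ)/def2-SVP gave them, the barrier in electronic energy above the complex of the two partners in the gas phase is 12.2 kcal/mol at B3LYP-D3(BJ)/def2-SVP, 12.1 kcal/mol at M06-2X/def2-TZVP, 7.4 kcal/mol at PBE0-D3(BJ)/def2-SVP, 12.5 kcal/mol at ωB97X-D/def2-TZVP and 12.2 kcal/mol at ωB97M-V/def2-TZVP.

How does each one compare with the level that made the geometries? Take them one at a time. With B3LYP-D3(BJ)/def2-SVP as the reference, M06-2X/def2-TZVP//B3LYP-D3(BJ)/def2-SVP moves the barrier, counted from the complex of the two partners, by no more than 0.1 kcal/mol, in electronic energy in the gas phase: the two values count as about the same. Next in line, with B3LYP-D3(BJ)/def2-SVP as the reference, PBE0-D3(BJ)/def2-SVP//B3LYP-D3(BJ)/def2-SVP gives a barrier, counted from the complex of the two partners, that is 4.8 kcal/mol lower, in electronic energy in the gas phase. And for the remaining one, with B3LYP-D3(BJ)/def2-SVP as the reference, ωB97X-D/def2-TZVP//B3LYP-D3(BJ)/def2-SVP moves the barrier, counted from the complex of the two partners, by no more than 0.3 kcal/mol, in electronic energy in the gas phase: the two values count as about the same.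

One setting is left to look at, the medium. What does a solvent model do to this barrier? Start with this case: going from the gas phase to a conductor-like polarizable continuum model of acetonitrile at B3LYP-D3(BJ)/def2-SVP, in electronic energy, moves the barrier, counted from the complex of the two partners, by 0.8 kcal/mol: the two values count as about the same. Now swap the model: going from the gas phase to the SMD (solvation model based on density) continuum model of acetonitrile at B3LYP-D3(BJ)/def2-SVP, in electronic energy, moves the barrier, counted from the complex of the two partners, by 0.6 kcal/mol: the two values count as about the same. Then take a different solvent: going from the gas phase to a conductor-like polarizable continuum model of toluene at B3LYP-D3(BJ)/def2-SVP, in electronic energy, moves the barrier, counted from the complex of the two partners, by 0.4 kcal/mol: the two values count as about the same. And swap the model once again: going from the gas phase to the SMD (solvation model based on density) continuum model of toluene at B3LYP-D3(BJ)/def2-SVP, in electronic energy, lowers the barrier, counted from the complex of the two partners, by 1.5 kcal/mol.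

Where does the step lead, finally? The path shows a -55.2 kcal/mol reaction energy between the minima at the two ends of the path, in electronic energy at B3LYP-D3(BJ)/def2-SVP in the gas phase. The step has a -54.1 kcal/mol reaction energy between the minima at the two ends of the path, in electronic energy at ωB97M-V/def2-TZVP//B3LYP-D3(BJ)/def2-SVP in the gas phase.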